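Which groups sit on or next to the reacting atoms in `C[C@@H:6]1[CH:8]=[C:9](C(F)(F)F)[CH2:5][O:2][C:1]1=O>>C/[CH:6]=[CH:8]/[C:9](C(F)(F)F)=[CH2:5].O=[C:1]=[O:2]`? C9 bears the trifluoromethyl group, and C6 bears a methyl group and one hydrogen. C8 carries one hydrogen, C5 carries two, and C1 carries the carbonyl oxygen. As drawn, from left to right, this step is a retro-hetero-Diels-Alder loss of carbon dioxide from a 3,6-dihydro-2-pyranone to a diene.

How are these atoms joined in the starting molecule? `C[C@@H:6]1[CH:8]=[C:9](C(F)(F)F)[CH2:5][O:2][C:1]1=O` is a six-membered ring that runs C6, C8, C9, C5, O2, C1 and back to C6. Its one carbon-carbon double bond is C8-C9. O2 is the ring oxygen of a cyclic ester, linked to the carbonyl carbon C1 on one side and to the methylene carbon C5 on the other. C6 is the one stereocentre, and it stands between the carbonyl carbon and the double bond.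

Which bonds break? Two do: C6-C1 and C5-O2. Both lie in the ring, on either side of the C1-O2 unit, and that unit departs with its carbonyl oxygen.

What is new in the products? C6-C8 rises to a double bond, C9-C5 rises to a double bond, and C8-C9 drops to a single bond. The result is `[CH2:5]=[C:9](/[CH:8]=[CH:6]/C)C(F)(F)F`, an open five-carbon chain with two double bonds linked through C8-C9. C5 is now a methylene end, and C9 still bears the trifluoromethyl group. C6 now bears its methyl group and one hydrogen as a doubly bonded carbon, and the stereocentre is gone. O2-C1 rises to a double bond, and C1 now bears two doubly bonded oxygens in `O=C=O`.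

Both barriers are electronic energies in the gas phase, counted from the reactant at its lowest located minimum, on geometries from B3LYP-D3(BJ)/def2-SVP. From B3LYP-D3(BJ)/def2-SVP to B3LYP-D3(BJ)/def2-TZVP this step's barrier goes from 40.2 kcal/mol to 37.2 kcal/mol: by -3.0 kcal/mol. Among the 476 steps of its class computed alike the median move is -2.9 kcal/mol; between -3.5 kcal/mol and -2.3 kcal/mol lie eight of ten: this step lies inside that span. Add the class's median to a barrier at B3LYP-D3(BJ)/def2-SVP: in eight of ten or more of these steps the sum lay within 0.6 kcal/mol of the barrier at B3LYP-D3(BJ)/def2-TZVP; on a next step of the class allow for as much. For this step the sum is 37.3 kcal/mol and the barrier at B3LYP-D3(BJ)/def2-TZVP 37.2 kcal/mol: 0.1 kcal/mol apart, within the allowance.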